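`c1ccc([S@:9]([CH2:6][CH:8]=[CH2:5])=[O:2])nc1`

C5-O2 has to be made and C6-S9 has to be broken: what are the molecules on the two sides of `c1ccc([S@:9]([CH2:6][CH:8]=[CH2:5])=[O:2])nc1>>c1ccc([S:9][O:2][CH2:5][CH:8]=[CH2:6])nc1`, and what stands at the reacting atoms? The step drawn here, read from left to right, is a [2,3]-sigmatropic rearrangement of an allylic sulfoxide or selenoxide (the Mislow-Evans type). On the left stands the allyl sulfoxide `[CH2:5]=[CH:8][CH2:6][S@:9](=[O:2])c1ccccn1`: S9 carries O2 by a drawn double bond, the methylene carbon C6 of the allyl group, and a pyridine ring through the ring carbon next to the nitrogen. On the right stands the sulfenate ester `[CH2:6]=[CH:8][CH2:5][O:2][S:9]c1ccccn1`, in which S9 holds O2 by a single bond and O2 holds the allyl group through C5. C5-O2 is the new bond, and C6-S9 is lost. S9-O2 drops to a single bond, C5-C8 drops to a single bond, and C8-C6 rises to a double bond. Beyond their bonds within the chain and to O2 or S9, the carbons C5, C8 and C6 carry hydrogen alone. S9 is a drawn stereocentre on the left, and the right side has none. The reacting atoms S9, O2, C5, C8 and C6 form a ring of five atoms at the transition state. Only the level of the energy changes: the geometries are those of B3LYP-D3(BJ)/def2-SVP; the comparison is of electronic energies in the gas phase; reaction energies are differences between the reactant and the product, each at its lowest located minimum. At B3LYP-D3(BJ)/def2-SVP this step's reaction energy is -9.6 kcal/mol; at ωB97M-V/def2-TZVP it is 0.8 kcal/mol; that is a shift of +10.4 kcal/mol; the reaction energy's sign turns between the two levels. For this class (139 counted steps), the shift has its median at +8.8 kcal/mol; +2.1 kcal/mol to +10.7 kcal/mol holds eight of ten; among those counted, this step lies inside that span. As to a further step of the class, its reaction energy at B3LYP-D3(BJ)/def2-SVP plus 8.8 kcal/mol stands for the one at ωB97M-V/def2-TZVP; the margin is 6.7 kcal/mol, as far as that span reaches from the median; what the margin covers is the shift's spread among the counted steps, not the error of either level. Worked on this step, -9.6 kcal/mol plus 8.8 kcal/mol makes -0.8 kcal/mol; the calculation at ωB97M-V/def2-TZVP has 0.8 kcal/mol, a gap of 1.6 kcal/mol, inside the margin.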